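`C[C:8]([O:6][C@H:5](C1CCCC1)[CH:1]=[CH2:3])=[NH:4]`

N4-C3 has to be made and O6-C5 has to be broken in `C[C:8]([O:6][C@H:5](C1CCCC1)[CH:1]=[CH2:3])=[NH:4]>>C[C:8](=[O:6])[NH:4][CH2:3]/[CH:1]=[CH:5]/C1CCCC1`. Read the left side as a chemist reads any substrate. C8 carries a methyl group, a double bond to N4 and a single bond to O6. O6 sits on C5, which also carries a hydrogen, a five-membered carbon ring and the vinyl unit C1 and C3. On the right side, N4 has moved onto the end carbon C3. Two further bonds must change to keep the valences right at the amide end: C8-O6 rises to a double bond and N4-C8 drops to a single bond. The alkene moves as well: C5-C1 rises to a double bond and C1-C3 drops to a single bond. As drawn, from left to right, this step is a [3,3]-sigmatropic rearrangement of an allylic imidate to an amide (the Overman type).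

The saddle point and the minima on both sides were optimised at B3LYP-D3(BJ)/def2-SVP. At that saddle point the reacting atoms form a ring of six atoms, in a chair. Every other level below is a single point on those structures. How high is the barrier for this step, and how far does that number differ from one level to another? What does the step give back at each level?

Unless something else is named, barriers are counted from the reactant at its lowest located minimum and given in electronic energy, in the gas phase, at B3LYP-D3(BJ)/def2-SVP. For this step the calculation has a 34.5 kcal/mol barrier in electronic energy above the reactant at its lowest located minimum at B3LYP-D3(BJ)/def2-SVP in the gas phase. Swapping the basis set brings us to a 33.6 kcal/mol barrier in electronic energy above the reactant at its lowest located minimum at B3LYP-D3(BJ)/6-31G(d)//B3LYP-D3(BJ)/def2-SVP in the gas phase. Keeping that basis set and taking another functional, the calculation on those geometries gives a 41.8 kcal/mol barrier in electronic energy above the reactant at its lowest located minimum at M06-2X/6-31G(d)//B3LYP-D3(BJ)/def2-SVP in the gas phase. The remaining level has its own functional and its own basis set, and there the result is a 39.6 kcal/mol barrier in electronic energy above the reactant at its lowest located minimum at ωB97M-V/def2-TZVP//B3LYP-D3(BJ)/def2-SVP in the gas phase.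

Now the product side of the step. The level of the geometry has a reaction energy that comes to -19.1 kcal/mol in electronic energy between the reactant and the product, each at its lowest located minimum at B3LYP-D3(BJ)/def2-SVP in the gas phase. Next in the same order comes a reaction energy that comes to -17.6 kcal/mol in electronic energy between the reactant and the product, each at its lowest located minimum at B3LYP-D3(BJ)/6-31G(d)//B3LYP-D3(BJ)/def2-SVP in the gas phase. The third level gives a reaction energy that comes to -15.6 kcal/mol in electronic energy between the reactant and the product, each at its lowest located minimum at M06-2X/6-31G(d)//B3LYP-D3(BJ)/def2-SVP in the gas phase. The fourth gives a reaction energy that comes to -16.2 kcal/mol in electronic energy between the reactant and the product, each at its lowest located minimum at ωB97M-V/def2-TZVP//B3LYP-D3(BJ)/def2-SVP in the gas phase.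

Back to the barrier, level by level, set against the value from the level of the geometry. For the basis set swap, in electronic energy in the gas phase, the change from B3LYP-D3(BJ)/def2-SVP to B3LYP-D3(BJ)/6-31G(d)//B3LYP-D3(BJ)/def2-SVP moves the barrier, counted from the reactant at its lowest located minimum, by 0.9 kcal/mol: the two values count as about the same. For the next level, in electronic energy in the gas phase, the change from B3LYP-D3(BJ)/def2-SVP to M06-2X/6-31G(d)//B3LYP-D3(BJ)/def2-SVP raises the barrier, counted from the reactant at its lowest located minimum, by 7.3 kcal/mol. And for the final level, in electronic energy in the gas phase, the change from B3LYP-D3(BJ)/def2-SVP to ωB97M-V/def2-TZVP//B3LYP-D3(BJ)/def2-SVP raises the barrier, counted from the reactant at its lowest located minimum, by 5.1 kcal/mol.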